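Every bond stays in place on both sides of this step, and each atom keeps the same neighbours at the end as at the start. You asked what it costs this ring to move, and the answer begins with the drawing: `O=[C:6](O)[C@@H:4]1[CH2:1][CH2:2][C@H:8]([CH2:5]N(Cc2ccc(O)c3ncccc23)Cc2ccc(O)c3ncccc23)[CH2:7][CH2:3]1`

The ring runs C4-C1-C2-C8-C7-C3 and then returns to C4, and those carbons are the moving part. C4 carries a carboxylic acid through C6. C8, across the ring from C4, carries C5, a methylene leading to a nitrogen with a pair of hydroxyquinoline arms. No bond forms or breaks: this is a cyclohexane ring moving out of its chair. The groups outside the ring travel with the ring carbons that hold them. Behind both geometries and energies stands a neural network potential, OrbMol v2. The chair is the one in which C6 on C4 is equatorial and C5 on C8 is axial. The path starts from this chair, which need not be the lower one. A chair stands at the start and a twist-boat at the end.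

Working from the drawing and the motion alone, the forecaster began from plain cyclohexane, whose climb out of the chair and whose twist-boat served as reference marks. The arm at C8 was judged to crowd the starting chair through contacts with the ring carbons and nearby hydrogens, although the methylene at C5 let the nitrogen turn away and kept that strain moderate. Moving toward the twist-boat was thought to relieve part of this as C5 swung outward, and the crest and the end were therefore both placed somewhat below their values in the parent ring. The acid on C4 was taken as a passenger with little demand for room. The hydroxyquinoline arms, though far from the ring, were thought able to fold against its hydrogens in the gas phase, which favoured the compact start and gave back part of that relief. A link between the acid and the nitrogen across the twist form was considered possible but unlikely along a simple path. The forecaster settled on a barrier and an end form a little under those of the parent.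

Here is what the calculation gave, and take the verdicts in order, the barrier first and the end form after it. Gas-phase electronic energy is meant, measured from the first minimum. The step costs a barrier of 10.7 kcal/mol. The path started from one starting conformer. The guess for the barrier, 9.8 kcal/mol, came out 0.9 kcal/mol too low. Counted from the start, the final form is 4.1 kcal/mol higher. For the end minus the start the forecast stood at 4.5 kcal/mol, 0.4 kcal/mol too high. That leaves 6.6 kcal/mol for the reverse step. The total pucker of the ring moves from 0.57 Å through 0.57 Å at the saddle point to 0.78 Å. The potential was fitted to ωB97M-V with def2-TZVPD. Your question ends at this step, and the answer ends with it. The inverted chair lies beyond this step and was left out.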